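The bonds to be made and broken are read from the step as drawn: `C/[N:8]=[N+:3](\C)[N-:1]C(=O)C(F)(F)F.CCO[C:7]#[CH:4]>>CCO[C:7]1=[CH:4][N:1](C(=O)C(F)(F)F)[N:3](C)[N:8]1C`. The step drawn here, read from left to right, is a 1,3-dipolar cycloaddition of an azimine to an alkyne. Two new bonds are required, N8-C7 and N1-C4, and none is drawn as breaking. The azimine `C/[N:8]=[N+:3](\C)[N-:1]C(=O)C(F)(F)F` contains an open chain of three nitrogen atoms, N8, N3 and N1. N8 carries a methyl group and a double bond to N3; N3 carries a second methyl group and the formal positive charge; N1 carries the formal negative charge and a trifluoroacetyl group, attached through its carbonyl carbon. The alkyne `[CH:4]#[C:7]OCC` has a triple bond between C7 and C4: C7 bears an ethoxy group through oxygen, and C4 is the terminal carbon with one hydrogen. The new N8-C7 bond joins the methyl-bearing end of the nitrogen chain to the ethoxy-bearing carbon, and the new N1-C4 bond joins the acyl-bearing end to the terminal carbon. N8-N3 drops to a single bond, and C7-C4 drops from a triple to a double bond. The product `CCO[C:7]1=[CH:4][N:1](C(=O)C(F)(F)F)[N:3](C)[N:8]1C` is a neutral five-membered ring of C7, C4, N1, N3 and N8, with no formal charges. One level serves throughout, B3LYP-D3(BJ)/def2-SVP, and the energies are electronic; a barrier is counted from the separated molecules; the structures are the gas-phase ones throughout, and a solvent model is laid on them in single-point calculations. The barrier of this step is 4.5 kcal/mol in the gas phase, 7.9 kcal/mol in a conductor-like polarizable continuum model of toluene: a change of +3.4 kcal/mol. Taking the 406 counted steps of the class together, a median shift of +2.0 kcal/mol is found, and a span of +0.8 kcal/mol to +3.3 kcal/mol for eight of ten; this step belongs to those counted and lies above that span. With a further step of the class in view, add 2.0 kcal/mol to its barrier in the gas phase to estimate the one in the conductor-like model of toluene; that estimate has a margin of 1.3 kcal/mol (so far does the span reach from its median); such a margin leaves the continuum model's own error aside; more than half of the median shift is margin here (1.3 kcal/mol of 2.0 kcal/mol): the direction carries to a further step, the size much less so. Taking this step as the case, 4.5 kcal/mol plus 2.0 kcal/mol is 6.5 kcal/mol, while the conductor-like model of toluene gives 7.9 kcal/mol, and that leaves 1.4 kcal/mol, outside the margin; with nothing added the gap would be 3.4 kcal/mol.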